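In the ketene `CS[CH:9]=[C:4]=O`, C9 carries a methylthio group and one hydrogen, and C4 next to it carries the ketene oxygen. In the aldehyde `COC(=O)OC[CH:2]=[O:5]`, C2 carries one hydrogen and a methylene group that leads through an oxygen to a methyl carbonate; O5 is the aldehyde oxygen. The whole change is drawn as `CS[CH:9]=[C:4]=O.COC(=O)OC[CH:2]=[O:5]>>COC(=O)OC[C@@H:2]1[C@H:9](SC)[C:4](=O)[O:5]1`. Two new bonds appear on that drawing: C9-C2 forms and C4-O5 forms. C9-C4 drops to a single bond, and C2-O5 drops to a single bond. The product `COC(=O)OC[C@H]1OC(=O)[C@H]1SC` holds a four-membered ring with a carbonyl group on it, and the methyl carbonate side chain comes through untouched as drawn.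

A chemist planning this step wants to know how high the barrier is. The next question is how much of that number belongs to the choice of level. The saddle point and the minima on both sides were optimised at B3LYP-D3(BJ)/def2-SVP in the gas phase, and every other level here is a single point on those geometries. How far does the barrier differ from one level to another on that one set of structures? And what of the reaction energy? Barriers are counted from the separated molecules; unless something else is named they are given in electronic energy, in the gas phase, at B3LYP-D3(BJ)/def2-SVP.

Begin with the shifts, and with a change of basis set alone. In electronic energy in the gas phase, the change from B3LYP-D3(BJ)/def2-SVP to B3LYP-D3(BJ)/6-31G(d)//B3LYP-D3(BJ)/def2-SVP moves the barrier, counted from the separated molecules, by 0.5 kcal/mol, which counts as about the same. The next level changes the functional and keeps the basis set. In electronic energy in the gas phase, the change from B3LYP-D3(BJ)/def2-SVP to PBE0-D3(BJ)/def2-SVP//B3LYP-D3(BJ)/def2-SVP moves the barrier, counted from the separated molecules, by 0.8 kcal/mol, which counts as about the same. Another functional on that same basis set comes next. In electronic energy in the gas phase, the change from B3LYP-D3(BJ)/def2-SVP to ωB97X-D/def2-SVP//B3LYP-D3(BJ)/def2-SVP raises the barrier, counted from the separated molecules, by 6.0 kcal/mol. The remaining level differs in both functional and basis set. In electronic energy in the gas phase, the change from B3LYP-D3(BJ)/def2-SVP to M06-2X/def2-TZVP//B3LYP-D3(BJ)/def2-SVP raises the barrier, counted from the separated molecules, by 8.5 kcal/mol.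

Now the barriers themselves, in the same order of levels. The starting point for all of these shifts is a barrier in electronic energy above the separated molecules at B3LYP-D3(BJ)/def2-SVP in the gas phase that comes to 15.5 kcal/mol. Then comes a barrier in electronic energy above the separated molecules at B3LYP-D3(BJ)/6-31G(d)//B3LYP-D3(BJ)/def2-SVP in the gas phase that comes to 14.9 kcal/mol. The ketene and the aldehyde next face a barrier in electronic energy above the separated molecules at PBE0-D3(BJ)/def2-SVP//B3LYP-D3(BJ)/def2-SVP in the gas phase that comes to 14.6 kcal/mol. The same saddle point also carries a barrier in electronic energy above the separated molecules at ωB97X-D/def2-SVP//B3LYP-D3(BJ)/def2-SVP in the gas phase that comes to 21.5 kcal/mol. The list of barriers closes with a barrier in electronic energy above the separated molecules at M06-2X/def2-TZVP//B3LYP-D3(BJ)/def2-SVP in the gas phase that comes to 24.0 kcal/mol.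

That leaves the far side of the step, the four-membered ring against the two starting molecules. The geometry's own level gives a reaction energy in electronic energy between the separate, relaxed molecules of the two sides at B3LYP-D3(BJ)/def2-SVP in the gas phase that comes to -32.9 kcal/mol. Then comes a reaction energy in electronic energy between the separate, relaxed molecules of the two sides at B3LYP-D3(BJ)/6-31G(d)//B3LYP-D3(BJ)/def2-SVP in the gas phase that comes to -33.4 kcal/mol. The step next shows a reaction energy in electronic energy between the separate, relaxed molecules of the two sides at PBE0-D3(BJ)/def2-SVP//B3LYP-D3(BJ)/def2-SVP in the gas phase that comes to -40.3 kcal/mol. The same two sides also carry a reaction energy in electronic energy between the separate, relaxed molecules of the two sides at ωB97X-D/def2-SVP//B3LYP-D3(BJ)/def2-SVP in the gas phase that comes to -37.2 kcal/mol. The list closes with a reaction energy in electronic energy between the separate, relaxed molecules of the two sides at M06-2X/def2-TZVP//B3LYP-D3(BJ)/def2-SVP in the gas phase that comes to -30.7 kcal/mol.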